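In `CO[C@@H:5]1[CH:7]=[CH:6][S:8]1>>CO/[CH:5]=[CH:7]/[CH:6]=[S:8]`, a methoxy group and one hydrogen sit on C5, the carbon bonded to both S8 and C7, while C6 and C7 carry one hydrogen each and S8 carries no substituent.

As drawn, from left to right, this step is a four-electron ring opening of a 2H-thiete.

What is the molecule on the left? It is a four-membered ring of C5, C7, C6 and S8, with a double bond between C6 and C7. Its one saturated ring carbon, C5, is a stereocentre as drawn.

What is the molecule on the right? It is an open chain with the methoxy group on C5 at one end and a thioaldehyde group, C6 and S8, at the other.

Which bonds change? S8-C5 breaks, and the ring opens there. C7-C5 rises to a double bond, and S8-C6 rises to a double bond. C6-C7 drops to a single bond.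

Both levels are run on one set of geometries, from B3LYP-D3(BJ)/def2-SVP; a reaction energy is the difference between the reactant and the product, each at its lowest located minimum; electronic energies in the gas phase are used throughout.

This step's reaction energy is -12.1 kcal/mol at M06-2X/def2-TZVP and -10.6 kcal/mol at ωB97M-V/def2-TZVP; the shift is +1.5 kcal/mol.

For this class (106 counted steps), the median shift is +1.4 kcal/mol and eight of ten fall between +0.6 kcal/mol and +2.1 kcal/mol; among those counted, this step lies inside that span.

On a further step of the class, add 1.4 kcal/mol to its reaction energy at M06-2X/def2-TZVP to estimate the one at ωB97M-V/def2-TZVP, with a margin of 0.8 kcal/mol (how far that span reaches from its median); such a margin covers the move from one level to the other and says nothing of the error left at the second; the margin, 0.8 kcal/mol, is more than half of the median's 1.4 kcal/mol: the rule tells which way the reaction energy shifts rather than by how much.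

For this step the rule yields -12.1 kcal/mol plus 1.4 kcal/mol, that is -10.7 kcal/mol, where ωB97M-V/def2-TZVP gives -10.6 kcal/mol; the difference, 0.1 kcal/mol, is inside the margin; without the median shift the two values lie 1.5 kcal/mol apart.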